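How much does the barrier of this one step differ from one level of theory to another?

Start with the ring of atoms in which the bonds change: at the saddle point of `C[C:1](=O)[OH:2].C/[N:3]=[CH:8]/C>>C[N:3]([OH:2])[CH:8](C)[C:1](C)=O` the reacting atoms C1, O2, N3 and C8 form a ring of four atoms. Read both sides of the arrow before you think of any energy. On the left, C1 carries a methyl group, a carbonyl oxygen and the hydroxyl oxygen O2, while C8 and N3 share a double bond and each bears one methyl group. On the right, C8 is bonded to C1 and N3 is bonded to O2. The oxygen O2 keeps its hydrogen, and C1 keeps its methyl group and its carbonyl oxygen. So C8-C1 forms, N3-O2 forms, C1-O2 breaks and C8-N3 drops to a single bond, all in the same step.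

The saddle point and the minima on both sides were optimised at B3LYP-D3(BJ)/def2-SVP in the gas phase. The levels M06-2X/def2-TZVP and ωB97M-V/def2-TZVP are single points on those structures. That leaves two questions for you. What does going to each of these levels do to the barrier? And how high is the barrier at each one?

Keep one convention in mind: what follows is electronic energy at B3LYP-D3(BJ)/def2-SVP in the gas phase wherever nothing else is named, with each barrier counted from the separated molecules. Take the shifts to begin with. Set against B3LYP-D3(BJ)/def2-SVP, M06-2X/def2-TZVP//B3LYP-D3(BJ)/def2-SVP raises the barrier, counted from the separated molecules, by 11.5 kcal/mol, both in electronic energy in the gas phase. Now the other single-point level. Set against B3LYP-D3(BJ)/def2-SVP, ωB97M-V/def2-TZVP//B3LYP-D3(BJ)/def2-SVP raises the barrier, counted from the separated molecules, by 7.6 kcal/mol, both in electronic energy in the gas phase. With the shifts in hand, we come to the barriers themselves. Keeping the structures of the saddle point and of the minima on both sides as B3LYP-D3(BJ)/def2-SVP gave them, the barrier in electronic energy above the separated molecules in the gas phase is 78.5 kcal/mol at B3LYP-D3(BJ)/def2-SVP, 90.0 kcal/mol at M06-2X/def2-TZVP and 86.1 kcal/mol at ωB97M-V/def2-TZVP.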